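On seeing `C(C[C@]1(C)[C@@H]2[C@@](C)(CC[C@H]1C)C(=CCC2)[C:4]([O-:5])=O)[C@@H]1CO[C@@H](OC)C1.[CH3:2][Br:9]>>C[C@@]12[C@H](CCC=C1[C:4](=O)[O:5][CH3:2])[C@@](C)(CC[C@@H]1CO[C@@H](OC)C1)[C@@H](CC2)C.[Br-:9]` the forecaster thought of a single backside attack by a carboxylate oxygen on a methyl carbon.

The step is an SN2 attack on an alkyl halide by a carboxylate.

As drawn, the O5-C2 bond forms and the C2-Br9 bond breaks. The carboxylate carbon C4 stands on a ring alkene carbon of the substrate, and a long side chain ending in a five-membered ring hangs from the other end of the ring system. In the product O5 carries the methyl group of an ester, and bromide stands alone.

The forecaster judged the carboxylate a fairly weak nucleophile that should still be much stronger than bromide. It reasoned that making the ester and releasing bromide should give off a clear amount of energy. Conjugation with the ring alkene should slightly reduce the electron density on the carboxylate. The forecaster thought the neighbouring quaternary ring carbon would cost little, since the reacting oxygen should point outward and the methyl group is small. The large side chain was thought to act as a spectator with a small stabilising effect. From this balance the forecaster concluded that the barrier should be clearly present but not large.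

The same reasoning went on to the lengths. The forecaster expected the transition state to be somewhat early, since the step should give off energy. It reasoned that the poor nucleophile should keep the transition state from being very early. The forecaster expected a clearly stretched C2-Br9 bond at that point, and it expected O5-C2 to remain far longer than in the finished ester.

OrbMol v2 (a neural network potential) yielded the coordinates and energies.

Numbers mean gas-phase electronic energy, counted from the two partners' complex, where nothing else is named.

For this methyl transfer the calculation arrives at a barrier of 11.7 kcal/mol. The blind forecast of 12.0 kcal/mol for the barrier ended up 0.3 kcal/mol too high. The path started from one initial conformer.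

Now the saddle point itself, as a chemist would want to see it. The charges and the Wiberg bond orders are those of GFN2-xTB. The two reacting bonds appear there with an O5-C2 bond order of 0.33 in the transition structure and a C2-Br9 bond order of 0.57. Inside the carboxylate, the optimised structure shows a C4-O5 bond order of 1.39. As for charge, the substrate has given up charge at the transition state, and the bromomethane has taken up charge at the transition state.

Then the lengths, beginning with the bond to bromine. The reactant side has C2-Br9 at 1.97 Å at the reactant end of the path. The saddle point has C2-Br9 of length 2.38 Å at the saddle. The forecast of 2.30 Å for C2-Br9 was 0.08 Å too short.

The ester oxygen comes next. The product shows O5-C2 of length 1.45 Å at the path's end. The saddle point shows O5-C2 at 2.02 Å in the transition state. The guess of 2.05 Å for O5-C2 was 0.03 Å too long. The potential was trained to match ωB97M-V with def2-TZVPD.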